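`C[C:8](C)=[N+:4]=[N-:1].CO[C:5](C)=[CH2:2]`

Let us draw both reactions side by side on the board. The diazo compound is `C[C:8](C)=[N+:4]=[N-:1]` in each case, with two methyl groups on C8 and the chain running from C8 through N4 to N1. Its partner has a methylene end, C2, joined by a double bond to C5. C5 carries one methyl group in both partners, and the second group on C5 is the one we vary: methoxy in `[CH2:2]=[C:5](C)OC` and methyl in `[CH2:2]=[C:5](C)C`. Two bonds form, C8-C5 and N1-C2, while C5-C2 and C8-N4 each drop to a single bond. The product ring has five atoms. Our varied group therefore stands directly on an atom that gains a bond.

What would one expect from the structures alone? The forecaster reasoned that the decisive orbital contact would be the filled orbital of the diazo compound with the empty orbital of the alkene. It reasoned that a methoxy group would raise both frontier orbitals of the alkene and weaken that contact. The forecaster argued that the oxygen could stabilize no developing charge at C5 in this orientation. It expected the methoxy alkene to lose the conjugation of its starting structure on pyramidalizing C5. The forecaster concluded that the methyl member would have the lower barrier, and it guessed a definite gap to the methoxy member.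

We need energies now: the level is ωB97M-V/def2-TZVP//B3LYP-D3(BJ)/def2-SVP in the gas phase and the energies are given in electronic energy, unless something else is named; a barrier is counted from the separated molecules. On the order of the pair, the blind forecast that the methyl member would have the lower barrier holds: the barrier in electronic energy above the separated molecules at ωB97M-V/def2-TZVP//B3LYP-D3(BJ)/def2-SVP in the gas phase for the methoxy member, 20.5 kcal/mol, is higher than that for the methyl member, 18.0 kcal/mol. The blind forecast of 2.5 kcal/mol for the gap by which the methyl member would lie below the other, both barriers taken in electronic energy above the separated molecules at ωB97M-V/def2-TZVP//B3LYP-D3(BJ)/def2-SVP in the gas phase, came out exactly right, which counts as a hit. Going from the methyl group to the methoxy group on C5, the barrier in electronic energy above the separated molecules at ωB97M-V/def2-TZVP//B3LYP-D3(BJ)/def2-SVP in the gas phase of the methoxy member lies 2.5 kcal/mol above that of the methyl member.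

Now we turn to the two transition states, and to how we shall read them: charges are IAO charges and bond orders are Wiberg bond orders in the IAO basis, at B3LYP-D3(BJ)/def2-SVP. The varied group stands on C5. The bond to ask about next is therefore the one that reaches C5. Here C8-C5 at the transition state of the methyl member, 2.36 Å, is longer than that bond at the transition state of the methoxy member, 2.28 Å. For the other new bond and for the atoms of the diazo unit, the two members are about the same in the N1-C2 distance, the charge on C8 and the charge on N1, all at the transition state.

How evenly do the two new bonds come in within each member? At the transition state of the methyl member, N1-C2 and C8-C5 are about equally far along, and at the transition state of the methoxy member, C8-C5 and N1-C2 are about equally far along. Along the path, the transition state is early in both members.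

Let us look at the two alkene carbons, taking the one with the varied group and then the methylene end. On that substituted carbon, the charge on C5 at the transition state of the methoxy member, 0.18 e, is more positive than that at the transition state of the methyl member, 0.00 e. At the methylene end, the charge on C2 at the transition state of the methyl member, -0.31 e, is more positive than that at the transition state of the methoxy member, -0.37 e.

Where does each step end? The reaction energy in electronic energy between the separate, relaxed molecules of the two sides at ωB97M-V/def2-TZVP//B3LYP-D3(BJ)/def2-SVP in the gas phase for the methoxy member, -34.1 kcal/mol, is higher than that for the methyl member, -39.2 kcal/mol.

Does the C8-C5 distance at the transition state go along with the barrier in this pair?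

In this pair the lower barrier in electronic energy above the separated molecules at ωB97M-V/def2-TZVP//B3LYP-D3(BJ)/def2-SVP in the gas phase goes with the longer C8-C5 distance at the transition state.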